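Start with what is drawn. In `C/[CH:5]=[C:3](/C)[CH:8]=[C:6](O)O` four carbons make up a chain of two double bonds, C5 to C3 and C8 to C6, joined through C3-C8. C5 is a terminal carbon of that chain and carries a methyl group and a hydrogen. C3 carries the second methyl group. C8 has only a hydrogen. C6, the other terminal carbon, carries two hydroxyl groups. The product `C[CH:5]1[C:6](O)(O)[CH:8]=[C:3]1C` holds the same four carbons with the same groups on them.

What has to happen on the way? C6-C5 forms, and this new bond joins the two ends of the chain. C3-C5 drops to a single bond. C6-C8 drops to a single bond. C3-C8 rises to a double bond. So the product is a cyclobutene whose double bond lies between the methyl-bearing C3 and C8, with both hydroxyl groups on one ring carbon next to the methyl-bearing C5. At the saddle point the reacting atoms form a ring of four atoms: C5, C3, C8 and C6.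

A chemist planning around this closure asks two plain things. How high is the climb from the open chain to the saddle point? And how much does the answer move when the same structures are handed to another level of theory?

A word on conventions comes before any energy: the level is B3LYP-D3(BJ)/def2-SVP in the gas phase and the energies are given in electronic energy, unless something else is named; a barrier is counted from the minimum at the reactant end of the path. The saddle point and the minima on both sides were optimised there, and every other level is a single point on those structures.

For the climb itself, with the saddle point and the minima on both sides kept as optimised at B3LYP-D3(BJ)/def2-SVP, the barrier in electronic energy above the minimum at the reactant end of the path in the gas phase comes to 48.4 kcal/mol at B3LYP-D3(BJ)/def2-SVP, 48.6 kcal/mol at B3LYP/def2-SVP, 51.7 kcal/mol at M06-2X/def2-TZVP and 49.7 kcal/mol at ωB97M-V/def2-TZVP. For the ring closure as a whole the calculation gives a 15.4 kcal/mol reaction energy in electronic energy between the minima at the two ends of the path at B3LYP-D3(BJ)/def2-SVP in the gas phase.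

Now the levels one by one, beginning with the closest relative of the starting level. There, at B3LYP-D3(BJ)/def2-SVP, in electronic energy, the D3(BJ) dispersion term moves the barrier, counted from the minimum at the reactant end of the path, by 0.2 kcal/mol, which counts as about the same. The closure then comes with a 14.9 kcal/mol reaction energy in electronic energy between the minima at the two ends of the path at B3LYP/def2-SVP//B3LYP-D3(BJ)/def2-SVP in the gas phase.

Next in line, in electronic energy in the gas phase, the change from B3LYP-D3(BJ)/def2-SVP to M06-2X/def2-TZVP//B3LYP-D3(BJ)/def2-SVP raises the barrier, counted from the minimum at the reactant end of the path, by 3.4 kcal/mol. For the closure the calculation gives a 13.4 kcal/mol reaction energy in electronic energy between the minima at the two ends of the path at M06-2X/def2-TZVP//B3LYP-D3(BJ)/def2-SVP in the gas phase.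

For the remaining level the closure comes with a 10.9 kcal/mol reaction energy in electronic energy between the minima at the two ends of the path at ωB97M-V/def2-TZVP//B3LYP-D3(BJ)/def2-SVP in the gas phase. As for the climb, in electronic energy in the gas phase, the change from B3LYP-D3(BJ)/def2-SVP to ωB97M-V/def2-TZVP//B3LYP-D3(BJ)/def2-SVP raises the barrier, counted from the minimum at the reactant end of the path, by 1.3 kcal/mol.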